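The bonds to be made and broken carry their atom labels in the reaction as drawn: `C[Si](C)(C)c1ccc(-[c:5]2[n:2][s:1][c:4](=O)[o:7]2)s1>>C[Si](C)(C)c1ccc([C:5]#[N+:2][S-:1])s1.O=[C:4]=[O:7]`. As drawn, from left to right, this step is a loss of carbon dioxide from a 1,3,4-oxathiazol-2-one to a nitrile sulfide. Two bonds have to break, C5-O7 and S1-C4, and no bond forms between atoms that are apart in the reactant. Two further bonds change their order, C5-N2 and C4-O7. One molecule goes in and two come out.

The starting molecule holds a five-membered ring made of S1, N2, C5, O7 and C4. Going round it, S1 is bonded to N2, N2 to C5, C5 to O7, O7 to C4, and C4 back to S1. C4 carries a carbonyl oxygen outside the ring, joined by a double bond as drawn. C5 is the one ring atom with a carbon substituent: a thiophene ring, joined through a carbon next to the thiophene sulfur. The other carbon next to that sulfur bears a trimethylsilyl group. None of the reacting atoms bears a hydrogen, and the thiophene ring and the silyl group have no bond on the list of changes.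

Breaking C5-O7 and S1-C4 opens the ring at two places. C4 leaves with O7 and the carbonyl oxygen as carbon dioxide, in which C4-O7 is a double bond. The other product keeps the nitrogen-sulfur bond and is an open chain: C5-N2 is a triple bond as drawn, C5 bears the thiophene ring, N2 has a formal positive charge, and S1, at the end of the chain, has a formal negative charge.

On geometries from B3LYP-D3(BJ)/def2-SVP throughout: electronic energies in the gas phase, with barriers from the reactant at its lowest located minimum. From M06-2X/def2-TZVP to ωB97M-V/def2-TZVP this step's barrier goes from 40.2 kcal/mol to 41.4 kcal/mol: by +1.2 kcal/mol. In its class, 170 steps computed alike, the same change comes to +1.1 kcal/mol in the median and to between +0.7 kcal/mol and +1.2 kcal/mol in eight of ten: this step lies at the upper edge of that span. What to allow for on a next step of this class computed alike: 0.4 kcal/mol around the barrier at M06-2X/def2-TZVP with the class's median added, as in eight of ten or more of these steps. On this step itself 40.2 kcal/mol with the median added gives 41.3 kcal/mol, 0.1 kcal/mol from the 41.4 kcal/mol at ωB97M-V/def2-TZVP: within that allowance; with nothing added the two barriers lie 1.2 kcal/mol apart; this step is one of the 170 steps counted.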